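I start with the drawings. The first reaction is `CC[CH:7]=[N+:5]=[N-:8].C[C:9]#[C:1]CC#N>>CC[C@H:7]1[N:5]=[N:8][C:9](C)=[C:1]1CC#N`. The second is `CC[CH:7]=[N+:5]=[N-:8].C[C:9]#[C:1]c1ncco1>>CC[C@@H:7]1[N:5]=[N:8][C:9](C)=[C:1]1c1ncco1`. Both use the same diazo partner, `CC[CH:7]=[N+:5]=[N-:8]`. Its diazo carbon C7 carries an ethyl group and a hydrogen. On the alkyne, C9 carries a methyl group. C1 is its partner in the triple bond, and C1 carries the group that varies. In the cyanomethyl member a methylene carbon stands between C1 and the cyano group. In the oxazol-2-yl member the ring is bonded straight to C1, through its carbon between nitrogen and oxygen. Two bonds form: C7-C1 and N8-C9. A ring of five atoms closes: C7, N5, N8, C9 and C1. I fix the position of the change: it sits directly on an atom that gains a bond.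

What would one expect from this? The forecaster reasoned that a diazo dipole would react faster with an electron-poor, conjugated alkyne. It reasoned that the cyano group would pull only weakly through the methylene spacer. It also reasoned that the oxazol-2-yl ring would conjugate directly with the triple bond and would lower the alkyne's empty orbital. The forecaster expected the oxazol-2-yl member to have the lower barrier, and it guessed a size for the gap.

The setting, unless another is named: electronic energy, ωB97M-V/def2-TZVP//B3LYP-D3(BJ)/def2-SVP, the gas phase, with a barrier measured from the complex of the two partners. The blind forecast that the oxazol-2-yl member would have the lower barrier holds: the barrier in electronic energy above the complex of the two partners at ωB97M-V/def2-TZVP//B3LYP-D3(BJ)/def2-SVP in the gas phase for the cyanomethyl member, 18.4 kcal/mol, is higher than that for the oxazol-2-yl member, 14.6 kcal/mol. On the size of the gap, the blind forecast of 3.0 kcal/mol for the gap by which the oxazol-2-yl member would lie below the other, both barriers taken in electronic energy above the complex of the two partners at ωB97M-V/def2-TZVP//B3LYP-D3(BJ)/def2-SVP in the gas phase, came out 0.8 kcal/mol too small, which counts as a hit. I write the difference down: the barrier in electronic energy above the complex of the two partners at ωB97M-V/def2-TZVP//B3LYP-D3(BJ)/def2-SVP in the gas phase of the oxazol-2-yl member lies 3.8 kcal/mol below that of the cyanomethyl member.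

Now I look at each transition state. By bond order is meant the Wiberg bond order in the IAO basis, by charge the IAO charge, at B3LYP-D3(BJ)/def2-SVP. The transition state is early in both members. The group sits on C1, and C7-C1 is the bond I ask about now. Then I take N8-C9, at the other alkyne carbon. The two members are about the same in the share of its change in bond order that C7-C1 has made, the share of its change in bond order that N8-C9 has made, the charge on C7 and the charge on N8, all at the transition state. I turn to the two alkyne carbons. At C1, the charge on C1 at the transition state of the cyanomethyl member, -0.11 e, is more positive than that at the transition state of the oxazol-2-yl member, -0.14 e. At C9, the charge on C9 at the transition state of the cyanomethyl member, -0.05 e, is more negative than that at the transition state of the oxazol-2-yl member, -0.02 e.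

Where does the step end? Both members end at the five-membered ring. The reaction energy in electronic energy between the minima at the two ends of the path at ωB97M-V/def2-TZVP//B3LYP-D3(BJ)/def2-SVP in the gas phase for the oxazol-2-yl member, -58.8 kcal/mol, is lower than that for the cyanomethyl member, -55.2 kcal/mol.

One more pair of barriers remains, from the method that made the geometries. The cyanomethyl member shows a barrier of 16.6 kcal/mol in electronic energy above the complex of the two partners at B3LYP-D3(BJ)/def2-SVP in the gas phase for the cyanomethyl member. The oxazol-2-yl member shows a barrier of 13.6 kcal/mol in electronic energy above the complex of the two partners at B3LYP-D3(BJ)/def2-SVP in the gas phase for the oxazol-2-yl member.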